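Note for later, starting with what the forecaster could see: the two structures, the bonds that change, the level and the medium. What it could not see: any number of the calculation.

The step as drawn: `COC(=O)C[N+:9](=[CH2:4])[O-:3].O=C/[CH:1]=[CH:7]/C(F)(F)F>>COC(=O)C[N:9]1[CH2:4][C@@H:1](C=O)[C@H:7](C(F)(F)F)[O:3]1`. As drawn, from left to right, this step is a 1,3-dipolar cycloaddition of a nitrone to an alkene. Partner A is `[CH2:4]=[N+:9]([O-:3])CC(=O)OC`, which bears O3, C4 and N9, and partner B is `O=C/[CH:1]=[CH:7]/C(F)(F)F`, which bears C1 and C7.

Reading the drawing comes next. In partner A, N9 carries the formal positive charge and O3 the formal negative one. C4 is a methylene end, double-bonded to N9, and the ester group hangs from N9 through a second methylene. In partner B, C1 and C7 share the double bond; C1 bears the formyl group and C7 the trifluoromethyl group. Two bonds form, C4-C1 and O3-C7. C4-N9 drops to a single bond, and C1-C7 drops to a single bond. The product ring has five atoms: N9, C4, C1, C7 and O3. Every atom of both partners stays in the product, and N9 and O3 end up formally neutral.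

The forecaster reasoned that the two groups on the alkene made it strongly electron-poor. It thought the filled orbital of partner A would push electrons into the empty orbital of partner B. The forecaster pictured that filled orbital as concentrated on the oxygen end. It pictured the empty orbital as largest at C7. The forecaster judged that the drawn pairing of O3 with C7 would suit this polar picture. A barrier eased by that pairing was to be expected. The forecaster expected the ester group to pull density from partner A and push the barrier back up. The forecaster guessed a length for each forming bond at the transition state. The forecaster pictured a transition state reached before either new bond came close to its final length. It judged the geometry to be too tight for the word early, and it concluded that the position would be central.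

Now the calculation. What kind of path is this? The path runs in one stage. The saddle point is endo, with the formyl group s-cis to the C1-C7 double bond, and has a single imaginary frequency of 347i cm-1.

Geometry comes first. The optimised saddle point has C4-C1 at 2.24 Å at the transition state. The forecast of 2.32 Å for C4-C1 proved 0.08 Å too long, which counts as a hit. Its partner in the new ring stands with O3-C7 at 1.92 Å. The forecast of 2.05 Å for O3-C7 proved 0.13 Å too long, which counts as a hit. Set against those are C4-C1 at 1.56 Å at the product end of the path and O3-C7 at 1.44 Å. Inside the imaginary mode, C4-C1 makes up 60% of the stretching of the two forming bonds in the imaginary mode, and O3-C7 makes up 40% of the stretching of the two forming bonds in the imaginary mode.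

How far have the bonds come? By bond order is meant the Wiberg bond order in the IAO basis, by charge the IAO charge, at B3LYP-D3(BJ)/def2-SVP. The saddle point carries C4-C1 with a bond order of 0.33 at the transition state and O3-C7 with a bond order of 0.46. The three remaining ring bonds show C4-N9 with a bond order of 1.42, C1-C7 with a bond order of 1.37 and N9-O3 with a bond order of 1.17. Counted as progress, C4-C1 has covered 33% of the way to its product bond order, and O3-C7 has covered 44% of the way to its product bond order. On average the two forming bonds stand at 38% of their change in bond order. The blind forecast that the transition state would be central does not hold: this is an early transition state.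

Energies are the last thing to write down. Here the level is ωB97M-V/def2-TZVP//B3LYP-D3(BJ)/def2-SVP in the gas phase, energies are told in electronic energy and a barrier is measured from the complex of the two partners, save where something else is named. What does bending the partners cost? The electronic distortion energy of partner A at B3LYP-D3(BJ)/def2-SVP in the gas phase, 13.7 kcal/mol, is larger than that of partner B, 12.2 kcal/mol. Paying for that bending is an electronic interaction energy of -31.5 kcal/mol between the two distorted partners at the transition state at B3LYP-D3(BJ)/def2-SVP in the gas phase. Across the whole step the calculation has a reaction energy of -30.6 kcal/mol between the minima at the two ends of the path, in electronic energy at ωB97M-V/def2-TZVP//B3LYP-D3(BJ)/def2-SVP in the gas phase.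

That leaves the height of the barrier, across the functionals. The barrier in electronic energy above the complex of the two partners in the gas phase, always with the saddle point and the minima on both sides as optimised at B3LYP-D3(BJ)/def2-SVP, comes to 6.6 kcal/mol at B3LYP-D3(BJ)/def2-SVP, 6.0 kcal/mol at B3LYP-D3(BJ)/6-31G(d), 4.6 kcal/mol at PBE0-D3(BJ)/def2-TZVP, 8.3 kcal/mol at ωB97X-D/def2-TZVP and 7.4 kcal/mol at ωB97M-V/def2-TZVP. The blind forecast of 9.5 kcal/mol for the barrier in electronic energy above the complex of the two partners at ωB97M-V/def2-TZVP//B3LYP-D3(BJ)/def2-SVP in the gas phase proved 2.1 kcal/mol too high.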